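Here is the step, read the way the forecaster read it, with nothing but the drawing in hand: `COc1ccc([C:9]2=[C:3](C)[CH2:4]S[CH2:8]2)cc1>>COc1ccc(-[c:9]2[c:3](C)[cH:4]s[cH:8]2)cc1.[H][H]`. The forecaster reasoned that C4 and C8 should behave alike because both flank the sulfur.

Now check the drawing yourself. The ring has five atoms: C9, C3, C4, the sulfur and C8. C3 carries a methyl group, and C9 carries the para-methoxyphenyl ring. C3 and C9 share the double bond of the ring. C4 and C8 each hold two hydrogens; H4 sits on C4 and H8 sits on C8.

The step drawn here, read from left to right, is a loss of dihydrogen from a five-membered ring (a 1,4-elimination across the ring).

What must change? H4-C4 and C8-H8 break, and H4-H8 forms. In the product ring, C4-C3 and C9-C8 rise to double bonds, and C3-C9 drops to a single bond.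

How high should the climb be? The forecaster reasoned that two strong carbon-hydrogen bonds would have to stretch at once while the new bond would be only partly built. It expected that cost to set the barrier. The forecaster judged that the methyl and aryl groups should help only slightly. The sulfur lone pairs should bring the barrier down somewhat, the forecaster argued.

And what should the top of the path look like? The forecaster pictured the two breaking bonds stretched to the same extent. The bond between the hydrogens would be clearly formed yet still well beyond its final length. The forecaster concluded that breaking and making should balance and that the transition state should lie in the middle.

Now you can turn to the calculation, and one convention comes first: unless the sentence names something else, read every energy as electronic energy at ωB97M-V/def2-TZVP on geometries from B3LYP-D3(BJ)/def2-SVP in the gas phase and every barrier as measured from the reactant at its lowest located minimum.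

So how high is the climb? The calculation gives a 63.1 kcal/mol barrier above the reactant at its lowest located minimum, in electronic energy at ωB97M-V/def2-TZVP//B3LYP-D3(BJ)/def2-SVP in the gas phase. The blind forecast of 46.0 kcal/mol for the barrier in electronic energy above the reactant at its lowest located minimum at ωB97M-V/def2-TZVP//B3LYP-D3(BJ)/def2-SVP in the gas phase proved 17.1 kcal/mol too low.

What about the step as a whole? Reactant and products stand apart by a 16.7 kcal/mol reaction energy between the separate, relaxed molecules of the two sides, in electronic energy at ωB97M-V/def2-TZVP//B3LYP-D3(BJ)/def2-SVP in the gas phase.

Let us go to the geometry, beginning with the bonds that break. You start from C8-H8 at 1.10 Å at the reactant end of the path and H4-C4 at 1.10 Å. Then comes C8-H8 at 1.54 Å at the transition state. The forecast of 1.48 Å for C8-H8 proved 0.06 Å too short, which counts as a hit. What of the partner bond on the other side of the sulfur? H4-C4 at the transition state, 1.55 Å, and C8-H8, 1.54 Å, are about the same.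

Which distance is left? The new bond appears with H4-H8 at 1.03 Å at the transition state. The forecast of 1.05 Å for H4-H8 proved 0.02 Å too long, which counts as a hit. The path ends with H4-H8 at 0.76 Å at the product end of the path.

Distances are one view of the bonds, and bond orders are another: the charges are IAO charges and the bond orders are of Wiberg's kind, in the IAO basis, at B3LYP-D3(BJ)/def2-SVP. The optimised structure at the top of the path has a bond order of 0.44 for H4-H8 at the transition state, a bond order of 0.44 for H4-C4 and a bond order of 0.45 for C8-H8. Inside the ring you read a bond order of 1.26 for C4-C3, a bond order of 1.24 for C9-C8 and a bond order of 1.51 for C3-C9.

What do the atoms carry? For the first departing hydrogen, look at H4 with a charge of 0.14 e at the reactant end of the path beside H4 with a charge of 0.00 e at the transition state. For the second, look at H8 with a charge of 0.13 e at the reactant end of the path beside H8 with a charge of 0.00 e at the transition state. The carbons they leave show C4 with a charge of -0.31 e at the reactant end of the path beside C4 with a charge of -0.28 e at the transition state, and C8 with a charge of -0.31 e at the reactant end of the path beside C8 with a charge of -0.28 e at the transition state.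

Now follow the motion along the path. The path has a single stage, and along the path H4-C4 and C8-H8 change together. Along the path H4-C4 and H4-H8 change together.

How far has each bond come by the top? H4-H8 has covered 45% of the way to its product bond order at the transition state. H4-C4 has covered 53% of the way to its product bond order, and C8-H8 has covered 52% of the way to its product bond order. At the transition state, H4-C4 and C8-H8 are about equally far along. The three forming and breaking bonds have made 50% of their change in bond order on average at the transition state. The blind forecast that the transition state would be central holds: the transition state is central.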